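Which groups sit on the reacting atoms of `C/[CH:7]=[N+:4](/C)[O-:9]`? C7 carries a methyl group and one hydrogen, N4 carries a methyl group and a formal positive charge, and O9 carries a formal negative charge. A double bond joins C7 and N4, and a single bond joins N4 and O9.

Which groups sit on the reacting atoms of `FC(F)(F)[N:5]=[CH2:8]`? N5 carries the trifluoromethyl group, C8 is a methylene end, and a double bond joins the two.

What do the two molecules give? The product as drawn is `C[C@@H:7]1[N:4](C)[O:9][CH2:8][N:5]1C(F)(F)F`.

The step drawn here, read from left to right, is a 1,3-dipolar cycloaddition of a nitrone to an imine.

Which bonds change? C7-N5 forms between the carbon end of the nitrone and the imine nitrogen. O9-C8 forms between the nitrone oxygen and the methylene carbon. C7-N4 drops to a single bond, and N5-C8 drops to a single bond.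

What does the product hold at these atoms? N4 and O9 carry no formal charge in it, and C7, N4, O9, C8 and N5 make up a five-membered ring. C7 is a stereocentre, drawn as one configuration.

One level serves throughout, B3LYP-D3(BJ)/def2-SVP, and the energies are electronic; the zero of every barrier is the separated molecules; the structures are the gas-phase ones throughout, and a solvent model is laid on them in single-point calculations.

From the gas phase to a conductor-like polarizable continuum model of acetonitrile this step's barrier goes from 3.0 kcal/mol to 5.1 kcal/mol: a change of +2.1 kcal/mol.

With 63 steps of this class counted, eight of ten shifts lie from +2.4 kcal/mol to +4.8 kcal/mol, around a median of +3.7 kcal/mol; this step, itself counted, lies below that span.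

As for a further step of this class, add 3.7 kcal/mol to its barrier in the gas phase to estimate the one in the conductor-like model of acetonitrile; the margin that goes with the estimate is 1.3 kcal/mol, the farthest that the span runs from its median; the margin speaks of the shift alone and leaves open whether the continuum model is right.

This step's barrier by the rule is 3.0 kcal/mol plus 3.7 kcal/mol, which is 6.7 kcal/mol, beside 5.1 kcal/mol computed in the conductor-like model of acetonitrile; the two lie 1.6 kcal/mol apart, outside the margin; without the 3.7 kcal/mol of the rule the gap is 2.1 kcal/mol. The path computed for this step runs through the exo saddle point, though the endo one is lower in energy.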